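`CS/[CH:8]=[CH:3]/[CH:4]=[CH2:7].N#Cc1cccc([CH:2]=[O:9])c1`

Start with the ring of six reacting atoms in which the bonds change: C2, O9, C8, C3, C4 and C7. The transition state that holds this ring is exo. Here is the step as drawn: `CS/[CH:8]=[CH:3]/[CH:4]=[CH2:7].N#Cc1cccc([CH:2]=[O:9])c1>>CS[C@H:8]1[CH:3]=[CH:4][CH2:7][C@H:2](c2cccc(C#N)c2)[O:9]1`. As drawn, from left to right, this step is a hetero-Diels-Alder reaction of a diene with a heterodienophile.

What can you read off the drawing? C7-C2 forms and C8-O9 forms, so a new ring closes. C4-C3 rises to a double bond, while C7-C4, C3-C8 and C2-O9 each drop to a single bond. The sulfur with its methyl group stays on C8, and the ring with the cyano group stays on C2.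

So how high is the barrier? And which of several numbers for one and the same saddle point are you quoting? What follows is electronic energy at ωB97M-V/def2-TZVP on geometries from B3LYP-D3(BJ)/def2-SVP in the gas phase, with each barrier counted from the separated molecules, wherever nothing else is named. On that footing, the step has a 20.2 kcal/mol barrier above the separated molecules, in electronic energy at ωB97M-V/def2-TZVP//B3LYP-D3(BJ)/def2-SVP in the gas phase.

Now walk through the kinds of energy. Bring in zero-point energy and you are looking at a 22.0 kcal/mol barrier above the separated molecules, in electronic energy with zero-point energy at ωB97M-V/def2-TZVP//B3LYP-D3(BJ)/def2-SVP in the gas phase. What about enthalpy? You get a 21.1 kcal/mol barrier above the separated molecules, in enthalpy at ωB97M-V/def2-TZVP//B3LYP-D3(BJ)/def2-SVP in the gas phase. And free energy? Its harmonic form gives a 35.7 kcal/mol barrier above the separated molecules, in free energy (harmonic, 1 atm) at ωB97M-V/def2-TZVP//B3LYP-D3(BJ)/def2-SVP in the gas phase. Treat the low modes differently and you have a 36.6 kcal/mol barrier above the separated molecules, in free energy (low modes after Grimme, 1 atm) at ωB97M-V/def2-TZVP//B3LYP-D3(BJ)/def2-SVP in the gas phase.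

The standard state of a free energy for dissolved species is the fixed reference concentration to which that free energy refers. Switch the standard state and you find a 33.8 kcal/mol barrier above the separated molecules, in free energy (harmonic, 1 M) at ωB97M-V/def2-TZVP//B3LYP-D3(BJ)/def2-SVP in the gas phase. The same switch on the low-mode treatment brings a 34.7 kcal/mol barrier above the separated molecules, in free energy (low modes after Grimme, 1 M) at ωB97M-V/def2-TZVP//B3LYP-D3(BJ)/def2-SVP in the gas phase.

Next, keep the geometries and swap the level. With the saddle point and the minima on both sides kept as optimised at B3LYP-D3(BJ)/def2-SVP, the barrier in electronic energy above the separated molecules in the gas phase comes to 15.8 kcal/mol at B3LYP-D3(BJ)/def2-SVP, 20.9 kcal/mol at M06-2X/def2-TZVP, 15.6 kcal/mol at PBE0-D3(BJ)/def2-TZVP, 21.6 kcal/mol at ωB97X-D/def2-TZVP and 20.2 kcal/mol at ωB97M-V/def2-TZVP. How does each compare with the geometry's own level? In electronic energy in the gas phase, the change from B3LYP-D3(BJ)/def2-SVP to M06-2X/def2-TZVP//B3LYP-D3(BJ)/def2-SVP raises the barrier, counted from the separated molecules, by 5.1 kcal/mol. For the next functional, in electronic energy in the gas phase, the change from B3LYP-D3(BJ)/def2-SVP to PBE0-D3(BJ)/def2-TZVP//B3LYP-D3(BJ)/def2-SVP moves the barrier, counted from the separated molecules, by 0.2 kcal/mol: the two values count as about the same. And for the third, in electronic energy in the gas phase, the change from B3LYP-D3(BJ)/def2-SVP to ωB97X-D/def2-TZVP//B3LYP-D3(BJ)/def2-SVP raises the barrier, counted from the separated molecules, by 5.8 kcal/mol.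

Last come the continuum media. The barrier, counted from the separated molecules, rises by 1.3 kcal/mol on the way from the gas phase into a conductor-like polarizable continuum model of acetonitrile, at B3LYP-D3(BJ)/def2-SVP, in electronic energy. With the second model of that medium, the barrier, counted from the separated molecules, rises by 1.4 kcal/mol on the way from the gas phase into the SMD (solvation model based on density) continuum model of acetonitrile, at B3LYP-D3(BJ)/def2-SVP, in electronic energy. Change the medium, and the barrier, counted from the separated molecules, moves by 0.7 kcal/mol on the way from the gas phase into a conductor-like polarizable continuum model of toluene, at B3LYP-D3(BJ)/def2-SVP, in electronic energy: the two values count as about the same. With the other model of that medium, the barrier, counted from the separated molecules, rises by 1.1 kcal/mol on the way from the gas phase into the SMD (solvation model based on density) continuum model of toluene, at B3LYP-D3(BJ)/def2-SVP, in electronic energy.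

Where does the step lead? It has a reaction energy that comes to -20.7 kcal/mol between the minima at the two ends of the path, in electronic energy at B3LYP-D3(BJ)/def2-SVP in the gas phase. It also has a reaction energy that comes to -25.2 kcal/mol between the minima at the two ends of the path, in electronic energy at ωB97M-V/def2-TZVP//B3LYP-D3(BJ)/def2-SVP in the gas phase.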